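The bonds to be made and broken are read from the atom labels of the reaction `C[c:1]1[n:9][n:3](-c2ccc(C#N)cc2)[c:6](=O)[o:7]1>>C[C:1]#[N+:9][N-:3]c1ccc(C#N)cc1.O=[C:6]=[O:7]`. The step drawn here, read from left to right, is a loss of carbon dioxide from a 1,3,4-oxadiazol-2(3H)-one to a nitrile imine. The reactant is one molecule built on a five-membered ring, whose atoms run C1, N9, N3, C6, O7 and back to C1. Two bonds of that ring have to break, C1-O7 and N3-C6, and no new bond joins atoms that start unbonded. C1 carries a methyl group and is drawn with a double bond to N9. N3 carries a phenyl ring with a cyano group in the para position. C6 is a carbonyl carbon with an exocyclic oxygen, and O7 links it to C1. The ring opens into two molecules. One is carbon dioxide, `O=[C:6]=[O:7]`, in which C6 stands between O7 and the former carbonyl oxygen, and C6-O7 rises to a double bond. The other is the nitrile imine `C[C:1]#[N+:9][N-:3]c1ccc(C#N)cc1`, an open chain running from the methyl carbon through C1 and N9 to N3 and the aryl ring. In it C1-N9 is drawn as a triple bond, N9 bears a formal positive charge and N3 bears a formal negative charge. The zero of every barrier is the reactant at its lowest located minimum; barriers are told in electronic energy, at B3LYP-D3(BJ)/def2-SVP; the geometries are those optimised in the gas phase, and a solvent model enters by single-point energies on them. The barrier of this step is 49.1 kcal/mol in a conductor-like polarizable continuum model of acetonitrile, 49.2 kcal/mol in the SMD (solvation model based on density) continuum model of acetonitrile, a shift of +0.1 kcal/mol with the change of model. In the class as counted, 111 steps, the median shift of the barrier is +0.5 kcal/mol; eight of ten lie between +0.2 kcal/mol and +0.8 kcal/mol; this step belongs to those counted and lies below that span. Turning to a further step of this class, add 0.5 kcal/mol to its barrier in the conductor-like model of acetonitrile to estimate the one in the SMD model of acetonitrile, the margin being 0.3 kcal/mol (so far does the span reach from its median); the margin tells how well the one model's barrier can stand in for the other's, nothing on either model's accuracy; the margin of this class is larger than half of its median shift (0.3 kcal/mol against 0.5 kcal/mol): in eight of ten counted steps the barrier shifts the same way, by +0.2 kcal/mol at one end and +0.8 kcal/mol at the other. Taking this step as the case, 49.1 kcal/mol plus 0.5 kcal/mol is 49.6 kcal/mol, beside 49.2 kcal/mol computed in the SMD model of acetonitrile, a distance of 0.4 kcal/mol, outside the margin; the barrier in the conductor-like model of acetonitrile, left as it is, lies 0.1 kcal/mol from the value computed in the SMD model of acetonitrile: nearer than the rule's estimate.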